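The forecaster's first thought went to the ring that this drawing closes: `Clc1ccc([C:6]#[N+:1][S-:5])cc1.Cl[C:3]#[CH:9]>>Clc1ccc(-[c:6]2[n:1][s:5][c:3](Cl)[cH:9]2)cc1`. The step drawn here, read from left to right, is a 1,3-dipolar cycloaddition of a nitrile sulfide to an alkyne. Partner A is `[S-:5][N+:1]#[C:6]c1ccc(Cl)cc1`, which bears N1, S5 and C6, and partner B is `[CH:9]#[C:3]Cl`, which bears C3 and C9.

Reading the drawing, partner A runs from the aryl ring through C6 and N1 to S5. C6-N1 is drawn as a triple bond, with a formal positive charge on N1 and a formal negative charge on S5. The aryl ring bears a chlorine para to C6. Partner B is drawn with a triple bond, C9-C3, and C3 bears the chlorine while C9 bears the hydrogen. Two bonds have to form, and they are C6-C9 and S5-C3. The product side shows a five-membered ring with nitrogen and sulfur next to each other. Ring atoms in order: C6, N1, S5, C3, C9. Label check for later: C6 ends up bonded to the aryl ring, N1 and C9, and S5 ends up bonded to N1 and C3.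

That leaves three questions: how high, how long, and where along the path.

The forecaster reasoned that the chlorine on C3 would polarise the triple bond and lower its empty orbital. The forecaster expected that to help the step. The forecaster thought the alkyne otherwise unactivated, and it expected the aryl group on C6 to withdraw mildly and keep the barrier from dropping. The forecaster concluded with one figure for the barrier above the complex of the two partners.

On the distances, the forecaster reasoned that a large sulfur atom would make long bonds. The forecaster expected S5-C3 to stand longer than C6-C9 at the transition state even at comparable fractional extension. The forecaster assumed a mild imbalance from the polarisation by the chlorine, and it gave each forming bond its own distance. The forecaster judged both distances to be short of full bonds and distant from the separated partners, and it concluded that the transition state would be central.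

Now the calculation. The level is ωB97M-V/def2-TZVP//B3LYP-D3(BJ)/def2-SVP in the gas phase and the energies are given in electronic energy, unless something else is named; a barrier is counted from the complex of the two partners. The path has a single stage, and its saddle point carries a single imaginary frequency of 391i cm-1. The step costs a barrier in electronic energy above the complex of the two partners at ωB97M-V/def2-TZVP//B3LYP-D3(BJ)/def2-SVP in the gas phase that comes to 16.2 kcal/mol. The blind forecast of 17.0 kcal/mol for the barrier in electronic energy above the complex of the two partners at ωB97M-V/def2-TZVP//B3LYP-D3(BJ)/def2-SVP in the gas phase came out 0.8 kcal/mol too high, which counts as a hit. Over the whole step the calculation has a -87.4 kcal/mol reaction energy in electronic energy between the minima at the two ends of the path at ωB97M-V/def2-TZVP//B3LYP-D3(BJ)/def2-SVP in the gas phase.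

Now the geometry of the saddle point, one forming bond at a time. The optimised structure has C6-C9 measuring 2.32 Å at the transition state. The forecast of 2.25 Å for C6-C9 came out 0.07 Å too short, which counts as a hit. The sulfur side of the ring has S5-C3 measuring 2.77 Å. The forecast of 2.45 Å for S5-C3 came out 0.32 Å too short. For scale, the finished ring has C6-C9 measuring 1.44 Å at the product end of the path and S5-C3 measuring 1.74 Å. The motion across the saddle point divides up like this: of the stretching of the two forming bonds in the imaginary mode, C6-C9 makes up 68%; of the stretching of the two forming bonds in the imaginary mode, S5-C3 makes up 32%.

Frontier orbitals next. Partner A has the HOMO of partner A at -5.8 eV at B3LYP-D3(BJ)/def2-SVP and the LUMO of partner A at -2.1 eV at B3LYP-D3(BJ)/def2-SVP. Partner B has the HOMO of partner B at -7.5 eV at B3LYP-D3(BJ)/def2-SVP and the LUMO of partner B at 0.9 eV at B3LYP-D3(BJ)/def2-SVP. Of the two pairings, the gap from the HOMO of partner A to the LUMO of partner B at B3LYP-D3(BJ)/def2-SVP, 6.8 eV, is larger than the gap from the HOMO of partner B to the LUMO of partner A at B3LYP-D3(BJ)/def2-SVP, 5.4 eV.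

Last stretch: the electrons and how far the bonds have come. Bond orders are Wiberg bond orders in the IAO basis and charges are IAO charges, at B3LYP-D3(BJ)/def2-SVP. Charges go in pairs here, reactant end beside saddle point. The sulfur terminus of partner A shows -0.08 e on S5 at the reactant end of the path and then 0.05 e on S5 at the transition state. Its carbon terminus shows 0.10 e on C6 at the reactant end of the path and then 0.12 e on C6 at the transition state. The hydrogen-bearing carbon of partner B shows -0.23 e on C9 at the reactant end of the path and then -0.27 e on C9 at the transition state. Its chlorine-bearing carbon shows -0.10 e on C3 at the reactant end of the path and then -0.10 e on C3 at the transition state.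

The saddle point has C6-C9 with a bond order of 0.22 and S5-C3 with a bond order of 0.20. Alongside them stand C6-N1 with a bond order of 2.16 and C9-C3 with a bond order of 2.58. C6-C9 stands at 18% of its change in bond order, and S5-C3 stands at 18% of its change in bond order. At the transition state, C6-C9 and S5-C3 are about equally far along, with a synchronicity of 0.99 at the transition state. On average the two forming bonds stand at 18% of their change in bond order at the transition state. As for its place along the path, the blind forecast that the transition state would be central does not hold: the transition state is early.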